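What could a forecaster see here, and what could it not? It could see the structures and the bonds that change; it could see no energy, no length and no charge from the calculation.

The step is drawn as `CC/[CH:7]=[CH:1]/[O:5][CH2:6][C:4]#[CH:2]>>CC[C@H:7]([CH:2]=[C:4]=[CH2:6])[CH:1]=[O:5]`. The step drawn here, read from left to right, is a propargyl Claisen-type [3,3]-sigmatropic rearrangement to an allene.

Read the left side atom by atom. C7 carries the ethyl group and is double-bonded to C1. C1 carries O5, O5 is joined to the methylene carbon C6, and C6 is joined to the alkyne carbon C4, whose partner C2 is the alkyne end. On the right side, C7 carries the ethyl group, the aldehyde carbon C1 and the allene carbon C2. C2, C4 and C6 make up the allene, with C6 as its methylene end. Reading across the arrow, C7-C2 forms and O5-C6 breaks. C1-O5 rises to a double bond, C7-C1 drops to a single bond, C4-C2 drops from a triple to a double bond, and C6-C4 gains double-bond character.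

The drawing settles none of the questions that count here. How high is the barrier? How long are the two changing bonds at the transition state? Where does that structure stand between the two ends of the path?

From the structures one would expect a cyclic transition state of six atoms, C7, C1, O5, C6, C4 and C2. The forecaster reasoned that turning the alkyne into an allene would cost some energy, and it expected the new carbonyl bond to supply the driving force. The forecaster judged that the barrier would sit a bit above that of an ordinary vinyl ether rearrangement. The forecaster thought O5-C6 would be already stretched at the transition state, while it expected C7-C2 to be still long. The forecaster concluded that the structure would be central, roughly midway between reactant and product.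

Now the calculation, one question at a time. Does the path pass through an intermediate? Along the path the bonds change in one stage.

Take the new bond next. The finished bond shows C7-C2 measuring 1.52 Å at the product end of the path, and the optimised saddle point has C7-C2 measuring 2.15 Å at the transition state. The forecast of 2.25 Å for C7-C2 is 0.10 Å longer than the calculated value and counts as a hit.

What about the bond that is breaking? The reactant has O5-C6 measuring 1.41 Å at the reactant end of the path, and the saddle point has O5-C6 measuring 1.76 Å at the transition state. The forecast of 1.98 Å for O5-C6 is 0.22 Å longer than the calculated value.

Distances give only one view of this structure, and a sceptic wants a second one. For that second view, charges are IAO charges and bond orders are Wiberg bond orders in the IAO basis, at B3LYP-D3(BJ)/def2-SVP. The two bonds in question carry a C7-C2 bond order of 0.35 at the transition state and an O5-C6 bond order of 0.55. Around the ring stand a C1-O5 bond order of 1.34, a C6-C4 bond order of 1.34 and a C7-C1 bond order of 1.47. The remaining bond of the ring shows a C4-C2 bond order of 2.43.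

Do the atoms at the breaking bond carry a different charge once the saddle point is reached? The calculation has a charge of -0.33 e on O5 at the reactant end of the path, beside a charge of -0.39 e on O5 at the transition state. Its neighbour has a charge of -0.05 e on C6 at the reactant end of the path, beside a charge of -0.11 e on C6 at the transition state.

How far have the two bonds come on the scale from one end of the path to the other? C7-C2 stands at 36% of its change in bond order, and O5-C6 stands at 42% of its change in bond order. On average the two forming and breaking bonds stand at 39% of their change in bond order, and the structure has a synchronicity of 0.92 at the transition state. On the position of this saddle point, the blind forecast that the transition state would be central does not hold: this is an early transition state.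

That leaves the energy, which the drawing cannot supply at all. What follows is electronic energy at ωB97X-D/def2-TZVP on geometries from B3LYP-D3(BJ)/def2-SVP in the gas phase wherever nothing else is named, with each barrier counted from the minimum at the reactant end of the path. Between the two ends of the step the calculation places a reaction energy of -24.2 kcal/mol in electronic energy between the minima at the two ends of the path at ωB97X-D/def2-TZVP//B3LYP-D3(BJ)/def2-SVP in the gas phase.

And how high is the climb on the way there? The computed path has a 30.4 kcal/mol barrier in electronic energy above the minimum at the reactant end of the path at ωB97X-D/def2-TZVP//B3LYP-D3(BJ)/def2-SVP in the gas phase. The blind forecast of 30.0 kcal/mol for the barrier in electronic energy above the minimum at the reactant end of the path at ωB97X-D/def2-TZVP//B3LYP-D3(BJ)/def2-SVP in the gas phase lies 0.4 kcal/mol under the calculated value and counts as a hit.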